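The forecaster thought of a cycloaddition in reverse: the four-membered ring with its carbonyl group should throw off carbon dioxide and leave an alkene behind. Written out with labels, the step is `C[C@:9]1(C2CCC2)[CH2:1][C:6](=O)[O:5]1>>C[C:9](C1CCC1)=[CH2:1].O=[C:6]=[O:5]`. Read the ring for yourself. It holds C9, C1, C6 and O5. C9 carries a methyl group and a cyclobutyl group, C1 is a methylene, and C6 is the carbonyl carbon. C1-C6 and C9-O5 break, C1-C9 rises to a double bond, and O5-C6 gains double-bond character.

So what would you guess for the two breaking bonds? The forecaster reasoned that cleaving the carbon-oxygen bond would put a partial positive charge on carbon, and that the tertiary C9 should stabilize that charge very well. The forecaster expected C9-O5 to be stretched further than C1-C6 at the transition state, and it reasoned that the carbon-carbon bond should resist breaking until the carbon dioxide is nearly formed. And the barrier? The forecaster judged that the alkyl groups on C9 should bring it down somewhat from that of the unsubstituted ring. The forecaster concluded that the transition state should be early, since the reaction should be strongly exergonic and the carbon-carbon bond should still be partly intact.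

Now turn to the calculation. The saddle point carries a single imaginary frequency of 682i cm-1. Take the carbon-carbon bond, where the optimised structures have C1-C6 at 1.52 Å at the reactant end of the path and C1-C6 at 1.74 Å at the transition state. The forecast of 1.90 Å for C1-C6 is 0.16 Å longer than the calculated value. What about the carbon-oxygen bond? Here the computed geometry has C9-O5 at 1.49 Å at the reactant end of the path and C9-O5 at 2.24 Å at the transition state. The forecast of 2.10 Å for C9-O5 is 0.14 Å shorter than the calculated value and counts as a hit.

Lengths alone leave you asking how far each bond has travelled, and for that you need bond orders. Here the bond orders are of Wiberg's kind, in the IAO basis and the charges are IAO charges, at B3LYP-D3(BJ)/def2-SVP. The saddle point has a bond order of 0.61 for C1-C6 at the transition state and a bond order of 0.15 for C9-O5. Beside them stand a bond order of 1.22 for C1-C9 and a bond order of 1.48 for O5-C6. What progress do those values amount to? C1-C6 has covered 36% of the way to its product bond order, and C9-O5 has covered 83% of the way to its product bond order. The two breaking bonds have made 59% of their change in bond order on average, and the calculation puts the balance between the two at a synchronicity of 0.60 at the transition state. And the sequence along the path? Along the path the bonds change in one stage, and along the path C9-O5 changes before C1-C6. Where on the path does that put the saddle point? The blind forecast that the transition state would be early does not hold: the saddle point is central.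

Which motion carries you over the saddle? C1-C6 makes up 66% of the stretching of the two breaking bonds in the imaginary mode, and C9-O5 makes up 34% of the stretching of the two breaking bonds in the imaginary mode.

That leaves the energy, and you need one convention before any figure: energies are given in electronic energy at ωB97M-V/def2-TZVP//B3LYP-D3(BJ)/def2-SVP in the gas phase, unless something else is named, and a barrier is counted from the minimum at the reactant end of the path. Between the two ends of the step, the calculation has a reaction energy of -7.3 kcal/mol in electronic energy between the minima at the two ends of the path at ωB97M-V/def2-TZVP//B3LYP-D3(BJ)/def2-SVP in the gas phase. How high is the pass on the way there? The computed profile has a barrier in electronic energy above the minimum at the reactant end of the path at ωB97M-V/def2-TZVP//B3LYP-D3(BJ)/def2-SVP in the gas phase that comes to 36.5 kcal/mol. The blind forecast of 34.0 kcal/mol for the barrier in electronic energy above the minimum at the reactant end of the path at ωB97M-V/def2-TZVP//B3LYP-D3(BJ)/def2-SVP in the gas phase lies 2.5 kcal/mol under the calculated value.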